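Start at the reactant end of the path, with every bond still as drawn on the left: `N#C[C:4]1=[CH:9]CCC1=O.C[C:8](=[O:2])[O:7][OH:1]>>N#C[C@:4]12C(=O)CC[C@H:9]1[O:1]2.C[C:8]([OH:2])=[O:7]`.

As drawn, from left to right, this step is an epoxidation of an alkene by a peracid (the Prilezhaev reaction).

Note to self, go through the partners atom by atom. The alkene partner, `N#C[C:4]1=[CH:9]CCC1=O`, is a cyclic ketone with a five-membered carbon ring, and that ring also holds a carbon-carbon double bond and carries a cyano group. The double bond joins C4 and C9. The two carbons are dressed differently. C4 bears the cyano group and is bonded directly to the ketone carbonyl carbon, so it has no hydrogen on it. C9 bears one hydrogen, and its remaining ring neighbour is a methylene group. Two methylene groups in a row link C9 back to the carbonyl carbon.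

The other partner, `C[C:8](=[O:2])[O:7][OH:1]`, is peracetic acid. Its methyl group sits on C8, which is double-bonded to O2 and single-bonded to O7. O7 is bonded to O1, and O1 carries H1. So the chain runs from C8 through O7 to O1 and ends in H1.

Now the bookkeeping across the arrow. O1 is the atom that changes partners. C4-O1 forms and C9-O1 forms, so O1 ends up bonded to both alkene carbons, and C4-C9 drops to a single bond. To get there, O1 gives up both of its old bonds: O1-O7 breaks and O1-H1 breaks. H1 does not leave with O1; H1-O2 forms, on the oxygen that began as the carbonyl oxygen. C8-O2 drops to a single bond, and O7-C8 rises to a double bond. The two oxygens on C8 thus swap roles. Count: three bonds form, two break, and three more only change order.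

On the right stand two molecules. The product `N#C[C@@:4]12[O:1][C@@H:9]1CCC2=O` has a three-membered ring containing one oxygen, fused onto the five-membered carbon ring, with the cyano group and the ketone still in place. In it, C4 bears the cyano group, the carbonyl carbon, C9 and O1; C9 keeps its hydrogen and its methylene neighbour. The other product, `C[C:8](=[O:7])[OH:2]`, is acetic acid, with the former H1 on O2 and O7 as its carbonyl oxygen.

How far a bond has come means the share that it has made of its change in Wiberg bond order between the path's two ends; energies are electronic, at B3LYP-D3(BJ)/def2-SVP, in the gas phase, counted from the complex of the two partners.

This step's barrier is 21.7 kcal/mol and its reaction energy -44.9 kcal/mol.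

At the saddle point C4-O1 measures 2.27 Å (bond order 0.21), C9-O1 measures 1.80 Å (bond order 0.46), H1-O2 measures 1.61 Å (bond order 0.16), O1-H1 measures 1.02 Å (bond order 0.69) and O1-O7 measures 1.78 Å (bond order 0.55).

On the mean the several forming and breaking bonds have come 29% of their way at the saddle point; the 120 steps of its class computed alike show a median of 28%, eight of ten between 23% and 32%: this step lies inside that span.

Halved at the median of their reaction energies, -52.6 kcal/mol, these steps show a median of 27% at the saddle points of the more downhill half and of 29% in the other half: in this class the bonds have come less far at the saddle points of the more downhill steps; this step is of the less downhill half.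

Beside two other classes computed alike, from the most downhill on, each with its median reaction energy and the median of how far the bonds have come at its saddle points: this step's class, 120 steps: -52.6 kcal/mol, 28%; a [2+2] cycloaddition of a ketene with a carbonyl compound to a beta-lactone, 342 steps: -30.7 kcal/mol, 34%; a loss of dinitrogen from a 2,5-disubstituted tetrazole to a nitrile imine, 74 steps: +20.4 kcal/mol, 68%.

Within 5 points of the median of this step's class: there lie eight of ten or more of its steps, and so much a next step of the class has to allow for; less far the more downhill that next step is.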